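`Cl[C:3]#[N+:8][O-:5].COC(=O)[C:4](CO)=[CH2:7]`

Chlorine sits on C3, and two groups, an ester group and a hydroxymethyl group, sit on C4 in the reaction as drawn, `Cl[C:3]#[N+:8][O-:5].COC(=O)[C:4](CO)=[CH2:7]>>COC(=O)[C@:4]1(CO)[O:5][N:8]=[C:3](Cl)[CH2:7]1`.

As drawn, from left to right, this step is a 1,3-dipolar cycloaddition of a nitrile oxide to an alkene.

What is each molecule? `[O-:5][N+:8]#[C:3]Cl` is the nitrile oxide: a chain of four atoms, chlorine, C3, N8 and O5, with a triple bond joining C3 and N8, a formal positive charge on N8 and a formal negative charge on O5. `[CH2:7]=[C:4](CO)C(=O)OC` is the alkene: C4 and C7 share the double bond, and C7 is a methylene end with two hydrogens. C4 bears no hydrogen; its two substituents are the ester group, a methyl ester attached through its carbonyl carbon, and the hydroxymethyl group.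

Which atoms meet? The outer atoms of the unit C3, N8, O5 meet the two alkene carbons. C3 meets the methylene end C7, so C3-C7 forms as a new bond. O5 meets the substituted carbon C4, so O5-C4 forms as a new bond. Two bonds form, and every atom of both reactants stays in the product.

Which drawn bonds change? C7-C4 drops to a single bond. C3-N8, triple in the nitrile oxide, is a double bond in the product. The formal charges on N8 and O5 appear in the nitrile oxide alone.

What is new in the product? `COC(=O)[C@@:4]1(CO)[CH2:7][C:3](Cl)=[N:8][O:5]1` holds a new five-membered ring of C3, C7, C4, O5 and N8. Chlorine stays on C3, and C4 now bears O5 beside its ester and hydroxymethyl groups and is a stereocentre as drawn.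

Electronic energies in the gas phase, barriers from the complex of the two partners; both levels on geometries from B3LYP-D3(BJ)/def2-SVP.

Counted from the separated molecules this step's barrier at M06-2X/def2-TZVP is 9.3 kcal/mol: the two first bind to a complex 3.8 kcal/mol below them, and it is from that complex that the climb to the saddle point starts; so the barriers here count from it.

From M06-2X/def2-TZVP to ωB97M-V/def2-TZVP this step's barrier goes from 13.1 kcal/mol to 10.6 kcal/mol: by -2.5 kcal/mol.

The 1,474 steps of its class computed alike show -2.7 kcal/mol in the median for that change, eight of ten between -3.3 kcal/mol and -1.8 kcal/mol: this step lies inside that span.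

The barrier at M06-2X/def2-TZVP with the class's median added came within 0.9 kcal/mol of the barrier at ωB97M-V/def2-TZVP in eight of ten or more of these steps: allow for as much on a next step of the class.

This step's own sum, 10.4 kcal/mol, misses its barrier at ωB97M-V/def2-TZVP by 0.2 kcal/mol: within the allowance; without the median added the miss is 2.5 kcal/mol; this step is one of the 1,474 steps counted.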